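Look at this reaction with me: `Fc1ccccc1[C:6]#[N+:8][O-:1].COC(=O)[C:4]#[C:7]C(F)(F)F>>COC(=O)[c:4]1[c:6](-c2ccccc2F)[n:8][o:1][c:7]1C(F)(F)F`. The step drawn here, read from left to right, is a 1,3-dipolar cycloaddition of a nitrile oxide to an alkyne.

Which bonds have to be made? Two of them: C6-C4 forms and O1-C7 forms, and each joins an atom of the left-hand molecule to an atom of the right-hand one. Does any bond break outright? None does. Look at the two drawn triple bonds instead. C6-N8 drops to a double bond, and C4-C7 drops to a double bond as well.

Now, what are the two molecules? The one on the left is the nitrile oxide. Its reacting atoms form a chain of three: C6 is triply bonded to N8, and N8 is singly bonded to O1. N8 carries the formal positive charge and O1 the formal negative charge. C6 bears a benzene ring with a fluorine atom on the ring carbon next to the point of attachment, which makes it an ortho-fluorophenyl group.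

What about the molecule on the right? It is an alkyne with a different group at each end. C4 carries a methyl ester group, attached through its carbonyl carbon, and C7 carries a trifluoromethyl group. Neither alkyne carbon bears a hydrogen.

What is new in the product? It holds a five-membered ring, an isoxazole, made up of C4, C6, N8, O1 and C7. The formal charges on N8 and O1 are gone as drawn. O1 now sits between N8 and C7, and C6 is bonded to C4. The ring carries the ortho-fluorophenyl group on C6, the ester group on C4 and the trifluoromethyl group on C7.

In this class two molecules meet at the saddle point; level, geometries and harmonic frequencies: B3LYP-D3(BJ)/def2-SVP, gas phase; both barriers count from the separated molecules. Added here is the change in zero-point energy, the energy that a molecule's vibrations keep even at absolute zero. The barrier goes from 3.8 kcal/mol in electronic energy to 4.3 kcal/mol with zero-point energy: by +0.5 kcal/mol. 118 reactions counted for the class: a median correction of +0.6 kcal/mol, four in five between +0.3 kcal/mol and +1.0 kcal/mol. For a further reaction of the class: its electronic barrier plus 0.6 kcal/mol, margin 0.4 kcal/mol: enough in at least four of five counted reactions. For this reaction the sum is 4.4 kcal/mol, the computed barrier 4.3 kcal/mol: a gap of 0.1 kcal/mol, inside the margin.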